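Which groups sit on the reacting atoms of `N[N:3]([C:2](=O)O)[CH2:8]N>>N/[N:3]=[CH:8]/N.O=[CH:2]O`? In the reactant, `N[CH2:8][N:3](N)[C:2](=O)O`, N3 is a nitrogen with three single bonds: one to an amino group, one to C2 and one to C8. C2 is the carbon of a carboxyl group, with a doubly bonded oxygen and a hydroxyl group. C8 is a methylene carbon that bears an amino group of its own and two hydrogens, one of them H8.

What kind of step is this? One molecule comes apart into two, and a hydrogen changes its carbon on the way. What is called its class here: steps of two public data sets, computed anew, whose bonds form, break and change in order between the same elements and in the same pattern as this one's.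

Which bonds change, and between which atoms? C8-H8 breaks and C2-H8 forms, which takes H8 from the methylene carbon to the carboxyl carbon. N3-C2 breaks in the same step, and this cuts the carboxyl group away from the nitrogen. C8-N3 rises to a double bond.

What shape do the reacting atoms take at the saddle point? There, C2, N3, C8 and H8 form a ring of four atoms. Both amino groups, the second hydrogen on C8 and the two oxygens on C2 lie outside that ring.

What comes out? Two molecules do. In `N/[CH:8]=[N:3]/N` the new double bond joins N3, which keeps its amino group, to C8, which now bears one hydrogen and its amino group. The other product is formic acid, `O=[CH:2]O`, in which C2 now bears the former H8.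

Electronic energies in the gas phase, barriers from the minimum at the reactant end of the path; both levels on geometries from B3LYP-D3(BJ)/def2-SVP. The barrier of this step: 77.6 kcal/mol at M06-2X/def2-TZVP; 76.0 kcal/mol at ωB97M-V/def2-TZVP; the move, -1.6 kcal/mol. That move has a median of -1.1 kcal/mol in its class (86 steps computed alike) and runs from -2.0 kcal/mol to -0.3 kcal/mol in eight of ten: this step lies inside that span. Add the class's median to a barrier at M06-2X/def2-TZVP: in eight of ten or more of these steps the sum lay within 0.9 kcal/mol of the barrier at ωB97M-V/def2-TZVP; on a next step of the class allow for as much. For this step too the sum came within the allowance: 76.5 kcal/mol, 0.5 kcal/mol from its barrier at ωB97M-V/def2-TZVP; with nothing added the two barriers lie 1.6 kcal/mol apart; this step is itself among the 86 steps counted.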